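`Br[c:4]1[cH:8][cH:7]o[cH:3]1.FC[CH:2]=[O:5]`

When only the group on C4 of a furan changes, which computed quantity moves from member to member along with the barrier for its addition to an aldehyde? A careful reader asks first what the reaction is, and leaves the numbers for later. The bromo case, with labels on the reacting atoms, is drawn as `Br[c:4]1[cH:8][cH:7]o[cH:3]1.FC[CH:2]=[O:5]>>FC[C@@H:2]1[C@@H:3]2O[C@@H:7]([CH:8]=[C:4]2Br)[O:5]1`. The furan `Brc1ccoc1` meets the aldehyde `O=CCF` and gives `FC[C@H]1O[C@@H]2C=C(Br)[C@H]1O2`.

What can be read off that drawing? Two bonds form. C3-C2 joins a ring carbon of the furan to the carbonyl carbon. C7-O5 joins the other ring carbon next to the ring oxygen to the carbonyl oxygen. The ring oxygen stays bonded to both C3 and C7, and in the product it bridges them. Among the bonds that remain, C2-O5 drops to a single bond, C3-C4 drops to a single bond, and C8-C7 drops to a single bond, while C4-C8 rises to a double bond. In each of the four members the reacting atoms form a ring of six atoms at the transition state. The same two bonds are drawn as forming in each member, and the aldehyde is the same throughout.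

What, then, differs? The bromo member starts from the furan above. The phenyl member starts from `c1ccc(-[c:4]2[cH:8][cH:7]o[cH:3]2)cc1`, the trimethylsilyl member from `C[Si](C)(C)[c:4]1[cH:8][cH:7]o[cH:3]1`, and the methoxy member from `CO[c:4]1[cH:8][cH:7]o[cH:3]1`. Where does the difference sit relative to the reacting atoms? C4 is bonded to C3, so the group stands one bond away from the carbon that takes up the new carbon-carbon bond. From C7 the group is separated by C4 and C8. In the product it remains on C4, on the double bond to C8.

Can the members be sorted from the drawings? By the atom that joins the group to C4, they give bromine, carbon, silicon and oxygen: four different atoms, and so four groups of one. By what lies behind that atom, they split differently. The bromo group ends at the atom on C4, while the other three carry further atoms: a ring of six carbons in the phenyl group, three methyl groups on silicon in the trimethylsilyl group, and one methyl group on oxygen in the methoxy group. The place of the group, the ring size and the atoms that take up the new bonds are shared by all four. What the drawings can offer stops here, and the next question needs a calculation.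

How high is each barrier? Every height needs a stated zero, and in this text unless something else is named, barriers are counted from the separated molecules and given in electronic energy, in the gas phase, at ωB97M-V/def2-TZVP//B3LYP-D3(BJ)/def2-SVP. The calculation lines the four up, in rising order of the barrier in electronic energy above the separated molecules at ωB97M-V/def2-TZVP//B3LYP-D3(BJ)/def2-SVP in the gas phase: the methoxy member, 15.2 kcal/mol; the phenyl member, 18.1 kcal/mol; the bromo member, 19.9 kcal/mol, and the trimethylsilyl member, 20.2 kcal/mol, about the same. The span of these values is a range of 5.0 kcal/mol between the lowest and the highest value of the barrier in electronic energy above the separated molecules at ωB97M-V/def2-TZVP//B3LYP-D3(BJ)/def2-SVP in the gas phase in the series.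

A ranking still names no companion quantity, and the opening question asks for one. The candidates have to be tested singly. Each member turns a furan and the aldehyde into a bridged product, so each has an energy of reaction, and that is the quantity to test now. Starting from the bromo group, the calculation yields a reaction energy for the bromo member of -3.8 kcal/mol in electronic energy between the separate, relaxed molecules of the two sides at ωB97M-V/def2-TZVP//B3LYP-D3(BJ)/def2-SVP in the gas phase. The phenyl group comes with a reaction energy for the phenyl member of -4.2 kcal/mol in electronic energy between the separate, relaxed molecules of the two sides at ωB97M-V/def2-TZVP//B3LYP-D3(BJ)/def2-SVP in the gas phase. The trimethylsilyl group brings a reaction energy for the trimethylsilyl member of -2.9 kcal/mol in electronic energy between the separate, relaxed molecules of the two sides at ωB97M-V/def2-TZVP//B3LYP-D3(BJ)/def2-SVP in the gas phase. For the methoxy group, the computed path has a reaction energy for the methoxy member of -7.9 kcal/mol in electronic energy between the separate, relaxed molecules of the two sides at ωB97M-V/def2-TZVP//B3LYP-D3(BJ)/def2-SVP in the gas phase.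

Does the reaction energy go along with the barrier here?

Among the four members, in every pair that differs in both, the lower barrier in electronic energy above the separated molecules at ωB97M-V/def2-TZVP//B3LYP-D3(BJ)/def2-SVP in the gas phase goes with the lower reaction energy between the separate, relaxed molecules of the two sides; in one further pair the barrier differs though the reaction energy does not.

The next thing to ask about is the saddle point itself. Two new bonds are under construction there, and each has to be measured on its own. How long is C3-C2 at that point? The bromo structure has a C3-C2 distance of 1.83 Å at the transition state of the bromo member, and the phenyl structure has a C3-C2 distance of 1.81 Å at the transition state of the phenyl member. The trimethylsilyl structure has a C3-C2 distance of 1.82 Å at the transition state of the trimethylsilyl member, and the methoxy structure has a C3-C2 distance of 1.81 Å at the transition state of the methoxy member. And what of the bond at the far side of the ring, C7-O5? Across the optimised structures, in rising order of the length of C7-O5 at the transition state: the trimethylsilyl member, 2.04 Å, and the bromo member, 2.06 Å, and the phenyl member, 2.07 Å, about the same; the methoxy member, 2.12 Å.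

A distance alone leaves open how much of each bond exists at the saddle point. Which of the two new bonds has come further in each member? That question needs a measure of bonding, and the bond orders are of Wiberg's kind, in the IAO basis, at B3LYP-D3(BJ)/def2-SVP. Read in those terms, C3-C2 stands at 64% of its change in bond order at the transition state of the bromo member, while C7-O5 stands at 38% of its change in bond order. Next, C3-C2 stands at 66% of its change in bond order at the transition state of the phenyl member, and C7-O5 stands at 38% of its change in bond order. In the silylated furan, C3-C2 stands at 66% of its change in bond order at the transition state of the trimethylsilyl member, and C7-O5 stands at 40% of its change in bond order. The oxygen-bearing furan remains, where C3-C2 stands at 66% of its change in bond order at the transition state of the methoxy member, and C7-O5 stands at 34% of its change in bond order.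

One question is left: where along the path from the separated molecules to the bridged product does the saddle point lie? The transition state is central in all four members.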